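The starting structure `O=C1C=C(F)[C@@H]1F` is a four-membered ring. With the reacting atoms labelled it is `O=[C:2]1[CH:7]=[C:9](F)[C@@H:4]1F`. C2 is a carbonyl carbon, bonded to C7 and to C4. C7 carries one hydrogen and is joined by the ring double bond to C9, which bears a fluorine. C4, the one saturated ring atom, bears one fluorine and one hydrogen, and its single bond to C2 closes the ring.

Both paths involve the same bond changes. C2-C4 breaks, C2-C7 rises to a double bond, C9-C4 rises to a double bond, and C7-C9 drops to a single bond. The ring opens, and C2 ends up as the central carbon of a ketene group. The paths take their names from the alkene that results. The E-alkene path leads to `O=[C:2]=[CH:7]/[C:9](F)=[CH:4]\F`, and the Z-alkene path leads to `O=[C:2]=[CH:7]/[C:9](F)=[CH:4]/F`. In both products C9 keeps its fluorine and C4 keeps its fluorine and hydrogen; the placing of the two groups on C4 is what differs.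

The forecaster pictured the two paths as two senses of rotation at C4. It reasoned that the fluorine on C4 would turn inward on the E-alkene path and outward on the Z-alkene path. It expected the hydrogen on C4 to take the inward place on the Z-alkene path. The forecaster argued that an inward fluorine would push its lone pairs into the filled orbital of the stretching C2-C4 bond. It reasoned that outward rotation would avoid this repulsion and that the empty orbital of the carbon-fluorine bond would accept density. The forecaster thought that a hydrogen placed inward would cost little. The forecaster judged that the fluorine on C9 would not discriminate between the paths. The forecaster expected that the Z-alkene path would have the lower barrier by a clear gap.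

Energies are given in electronic energy at ωB97M-V/def2-TZVP//B3LYP-D3(BJ)/def2-SVP in the gas phase, unless something else is named, and a barrier is counted from the reactant at its lowest located minimum. The blind forecast that the Z-alkene path would have the lower barrier holds: the barrier in electronic energy above the reactant at its lowest located minimum at ωB97M-V/def2-TZVP//B3LYP-D3(BJ)/def2-SVP in the gas phase on the E-alkene path, 33.5 kcal/mol, is higher than that on the Z-alkene path, 24.2 kcal/mol. On the size of the separation, the blind forecast of 6.0 kcal/mol for the gap by which the Z-alkene path would lie below the other, both barriers taken in electronic energy above the reactant at its lowest located minimum at ωB97M-V/def2-TZVP//B3LYP-D3(BJ)/def2-SVP in the gas phase, came out 3.3 kcal/mol too small. Set side by side, the barrier in electronic energy above the reactant at its lowest located minimum at ωB97M-V/def2-TZVP//B3LYP-D3(BJ)/def2-SVP in the gas phase of the Z-alkene path lies 9.3 kcal/mol below that of the E-alkene path. The Z-alkene path is favoured over the E-alkene path, of the paths computed.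

The next question concerns the two transition states. Both contain the breaking bond C2-C4, and the two carbon atoms of that bond are the places to look at. By bond order is meant the Wiberg bond order in the IAO basis, by charge the IAO charge, at B3LYP-D3(BJ)/def2-SVP. The transition state is central in both paths. The charges at the carbonyl carbon come to 0.41 e on C2 at the E-alkene transition state and 0.39 e on C2 at the Z-alkene transition state. The two paths are about the same in the C2-C4 distance and the charge on C4, all at the transition state.

The end points of the two paths remain to be compared. The two products are isomers, alike in their atoms and bonds, and they differ at C4 alone. The reaction energy in electronic energy between the separate, relaxed molecules of the two sides at ωB97M-V/def2-TZVP//B3LYP-D3(BJ)/def2-SVP in the gas phase on the Z-alkene path, 1.1 kcal/mol, is higher than that on the E-alkene path, -0.4 kcal/mol.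

The last question is how far the gap hangs on the method. The barrier in electronic energy above the reactant at its lowest located minimum at B3LYP-D3(BJ)/def2-SVP in the gas phase on the Z-alkene path, 20.5 kcal/mol, is lower than that on the E-alkene path, 29.6 kcal/mol.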